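What changes in this step, atom by atom, and which groups sit around the atoms that change?

Start with the groups at the reacting atoms, as the drawing shows them: `CC(=O)O[C:5](/[CH:6]=[N:1]/C)=[N+:7]=[N-:3]>>CC(=O)O[c:5]1[cH:6][n:1](C)[n:3][n:7]1`. The step drawn here, read from left to right, is a ring closure of an alpha-diazoimine to a 1,2,3-triazole.

On the left stands an open chain. C5 bears an acetoxy group through its oxygen and is doubly bonded to N7, the middle atom of the diazo unit, which carries the formal positive charge. N3, the end atom of that unit, carries the formal negative charge. C5 is also joined to C6, a carbon with one hydrogen, and C6 is doubly bonded to N1, the imine nitrogen, which bears a methyl group.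

On the right stands a neutral triazole. It has a five-membered ring. The ring holds C5, C6, N1, N3 and N7 in that order, with the acetoxy group on C5, the hydrogen on C6 and the methyl group on N1. The new bond is N1-N3, which joins the imine nitrogen to the end atom of the diazo unit, and no drawn bond is gone. N1-C6 and C5-N7 each drop to a single bond, and C6-C5 rises to a double bond. Neither N7 nor N3 carries a formal charge on this side.

By reaction energy is meant the difference between the reactant and the product, each at its lowest located minimum; the energies are electronic, in the gas phase; both levels are run on one set of geometries, from B3LYP-D3(BJ)/def2-SVP. At M06-2X/def2-TZVP this step's reaction energy is -33.2 kcal/mol; at ωB97M-V/def2-TZVP it is -34.7 kcal/mol; the shift is -1.5 kcal/mol. In this class, with 92 steps counted, the same change of level shifts the reaction energy by -2.4 kcal/mol in the median, by -2.9 kcal/mol to -1.8 kcal/mol in eight of ten; among those counted, this step lies over that span. With a further step of this class in hand, take 2.4 kcal/mol off the value at M06-2X/def2-TZVP, and the result estimates its reaction energy at ωB97M-V/def2-TZVP, allowing 0.6 kcal/mol, as far as that span reaches from the median; the margin is on the shift between the two levels alone, not on how accurate either level is. Worked on this step, -33.2 kcal/mol less 2.4 kcal/mol makes -35.6 kcal/mol; the value computed at ωB97M-V/def2-TZVP is -34.7 kcal/mol; 0.9 kcal/mol apart, outside the margin.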